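`CC(C)/[C:9](C)=[S+:2]/[O-:1].C[C:5]#[C:6]Br`

The question is what exchanging the isopropyl group on C9 for a pentafluorophenyl group does to the addition of a sulfine to bromopropyne.

On the sulfine, C9 carries a methyl group and the varied group, and S2 links C9 to O1; on the alkyne, C5 carries a methyl group and C6 carries the bromine. The two reactions as drawn are `CC(C)/[C:9](C)=[S+:2]/[O-:1].C[C:5]#[C:6]Br>>CC(C)[C@@:9]1(C)[S:2][O:1][C:6](Br)=[C:5]1C` and `C/[C:9](c1c(F)c(F)c(F)c(F)c1F)=[S+:2]\[O-:1].C[C:5]#[C:6]Br>>C[C@@:9]1(c2c(F)c(F)c(F)c(F)c2F)[S:2][O:1][C:6](Br)=[C:5]1C`. Two bonds form, C9-C5 and O1-C6, and a ring of five atoms closes through C9, S2, O1, C6 and C5. The varied group sits directly on C9, an atom that gains a bond.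

The forecaster reasoned that the sulfine would act as the nucleophilic partner toward the alkyne. It reasoned that a weakly donating isopropyl group would keep the sulfine high in energy and reactive. The forecaster thought that a pentafluorophenyl ring would withdraw electrons and conjugate with the carbon-sulfur double bond. It expected C9 to give up part of that conjugation on the way to the transition state. The forecaster expected the isopropyl member to have the lower barrier by a moderate margin.

Energies are given in electronic energy at ωB97M-V/def2-TZVP//B3LYP-D3(BJ)/def2-SVP in the gas phase, unless something else is named, and a barrier is counted from the separated molecules. On the order of the two members, the blind forecast that the isopropyl member would have the lower barrier does not hold: the barrier in electronic energy above the separated molecules at ωB97M-V/def2-TZVP//B3LYP-D3(BJ)/def2-SVP in the gas phase for the pentafluorophenyl member, 25.9 kcal/mol, is lower than that for the isopropyl member, 27.3 kcal/mol. From one member to the other, the barrier in electronic energy above the separated molecules at ωB97M-V/def2-TZVP//B3LYP-D3(BJ)/def2-SVP in the gas phase of the isopropyl member lies 1.4 kcal/mol above that of the pentafluorophenyl member. The blind forecast of 2.5 kcal/mol for the gap by which the isopropyl member would lie below the other, both barriers taken in electronic energy above the separated molecules at ωB97M-V/def2-TZVP//B3LYP-D3(BJ)/def2-SVP in the gas phase, came out 3.9 kcal/mol too large.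

Now each member's transition state. The charges are IAO charges and the bond orders are of Wiberg's kind, in the IAO basis, at B3LYP-D3(BJ)/def2-SVP. C9 bears the change, and the next question is what charge sits on it there. The charge on C9 at the transition state of the pentafluorophenyl member, -0.13 e, is more negative than that at the transition state of the isopropyl member, -0.10 e. At C5, the other end of C9-C5, the calculation has C5 with a charge of -0.10 e at the transition state of the isopropyl member and C5 with a charge of -0.08 e at the transition state of the pentafluorophenyl member. The atoms of O1-C6 and the progress of both forming bonds come in one comparison: the two members are about the same in the mean share of their change in bond order that the two forming bonds have made, the charge on O1, the charge on C6 and the synchronicity, all at the transition state. As for the position on the path, the transition state is early in both members. Where the step ends, with the ring closed, the reaction energy in electronic energy between the separate, relaxed molecules of the two sides at ωB97M-V/def2-TZVP//B3LYP-D3(BJ)/def2-SVP in the gas phase for the pentafluorophenyl member, -49.4 kcal/mol, is higher than that for the isopropyl member, -51.3 kcal/mol. For the method behind the optimised geometries, the barrier in electronic energy above the separated molecules at B3LYP-D3(BJ)/def2-SVP in the gas phase for the isopropyl member, 17.6 kcal/mol, is higher than that for the pentafluorophenyl member, 15.7 kcal/mol.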